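`O=C1CC[N+:3](=[CH2:1])[N-:4]1.C1CC1[CH:6]=[CH2:2]`

What does swapping the cyclopropyl group on C6 for a methoxymethyl group do to this cycloaddition?

Let us begin with the drawings and go slowly. The cyclopropyl member is `O=C1CC[N+:3](=[CH2:1])[N-:4]1.C1CC1[CH:6]=[CH2:2]>>O=C1CC[N:3]2[CH2:1][C@H:6](C3CC3)[CH2:2][N:4]12`, and the methoxymethyl member is `O=C1CC[N+:3](=[CH2:1])[N-:4]1.COC[CH:6]=[CH2:2]>>COC[C@H:6]1[CH2:1][N:3]2CCC(=O)[N:4]2[CH2:2]1`. The dipole is the same in both, `O=C1CC[N+:3](=[CH2:1])[N-:4]1`. Its C1 is a methylene end double-bonded to N3, and N4 is the neighbouring ring nitrogen with the formal negative charge. The alkene has a bare methylene end, C2, and a substituted end, C6. Two bonds form, C1-C6 and N4-C2. C1-N3 drops to a single bond, and so does C6-C2. Two five-membered rings then share the nitrogen-nitrogen bond of the product `O=C1CCN2C[C@H](C3CC3)CN12`.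

The varied group stands on C6, an atom that gains a bond. In the cyclopropyl member the three-membered ring is joined straight to C6. In the methoxymethyl member a saturated methylene carbon stands between C6 and the ether oxygen.

From these structures alone the forecaster reasoned that the cyclopropyl ring would overlap with the alkene as a small donor. That overlap, it supposed, should make C6 a stronger nucleophile toward the electrophilic C1, but this is probably mistaken, as such a donor makes the far carbon, C2, the more nucleophilic end of the alkene. The forecaster thought the saturated carbon would insulate the oxygen of the methoxymethyl group from the alkene. It expected only a mild inductive withdrawal from that group. The forecaster concluded that the cyclopropyl member should have the lower barrier. It also guessed how wide the gap between the two members should be.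

Energies enter now: unless the sentence names something else, read every energy as electronic energy at ωB97M-V/def2-TZVP on geometries from B3LYP-D3(BJ)/def2-SVP in the gas phase and every barrier as measured from the separated molecules. On the two barriers, the blind forecast that the cyclopropyl member would have the lower barrier does not hold: the barrier in electronic energy above the separated molecules at ωB97M-V/def2-TZVP//B3LYP-D3(BJ)/def2-SVP in the gas phase for the methoxymethyl member, 9.4 kcal/mol, is lower than that for the cyclopropyl member, 12.2 kcal/mol. The blind forecast of 2.0 kcal/mol for the gap by which the cyclopropyl member would lie below the other, both barriers taken in electronic energy above the separated molecules at ωB97M-V/def2-TZVP//B3LYP-D3(BJ)/def2-SVP in the gas phase, came out 4.8 kcal/mol too large. Stated as one gap between the members, the barrier in electronic energy above the separated molecules at ωB97M-V/def2-TZVP//B3LYP-D3(BJ)/def2-SVP in the gas phase of the methoxymethyl member lies 2.8 kcal/mol below that of the cyclopropyl member.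

Now to the transition states; the charges are IAO charges and the bond orders are of Wiberg's kind, in the IAO basis, at B3LYP-D3(BJ)/def2-SVP. The shape is endo in each member. C1-C6 is the forming bond that touches the varied group. The cyclopropyl member shows lengths of 2.15 Å for C1-C6 and 2.22 Å for N4-C2 at the transition state of the cyclopropyl member, and the methoxymethyl member shows lengths of 2.16 Å for C1-C6 and 2.18 Å for N4-C2 at the transition state of the methoxymethyl member. The two members are about the same in the C1-C6 distance, the charge on C1, the charge on N4 and the charge on C2, all at the transition state.

Now take N4-C2, the forming bond at the methylene end: N4-C2 at the transition state of the methoxymethyl member, 2.18 Å, is shorter than that bond at the transition state of the cyclopropyl member, 2.22 Å. Return to C6, the carbon that carries the group: the charge on C6 at the transition state of the cyclopropyl member, -0.16 e, is more positive than that at the transition state of the methoxymethyl member, -0.20 e. As for the place of these saddle points on the path, the transition state is early in both members.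

At the end of the step, the reaction energy in electronic energy between the separate, relaxed molecules of the two sides at ωB97M-V/def2-TZVP//B3LYP-D3(BJ)/def2-SVP in the gas phase for the methoxymethyl member, -46.6 kcal/mol, is lower than that for the cyclopropyl member, -44.5 kcal/mol. For a second pair of barriers, the barrier in electronic energy above the separated molecules at B3LYP-D3(BJ)/def2-SVP in the gas phase for the methoxymethyl member, 4.3 kcal/mol, is lower than that for the cyclopropyl member, 7.7 kcal/mol.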